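Start with the ring as drawn, `CO[C:8](=O)[C@@:5]1(C)[CH:1]=[CH:3][C:4](c2ccc(F)cc2)=[CH:2]1`. It is a five-membered carbon ring. C5 is the one ring carbon with no double bond, and it carries a methyl group and the ester group, attached through the carbonyl carbon C8. The two ring neighbours of C5 are C1 and C2, and each bears one hydrogen. The fluorophenyl group stands on C4, which is bonded to C2 and C3. C2 therefore sits right beside the carbon with the aryl ring, while C3 lies between C1 and that carbon.

The ester group can move to either neighbour of C5. The shift to the remote carbon, `CO[C:8](=O)[C@@:5]1(C)[CH:1]=[CH:3][C:4](c2ccc(F)cc2)=[CH:2]1>>CO[C:8](=O)[C@@H:1]1[C:5](C)=[CH:2][C:4](c2ccc(F)cc2)=[CH:3]1`, forms C8-C1 and breaks C8-C5. The shift towards the group, `CO[C:8](=O)[C@:5]1(C)[CH:1]=[CH:3][C:4](c2ccc(F)cc2)=[CH:2]1>>CO[C:8](=O)[C@@H:2]1[C:5](C)=[CH:1][CH:3]=[C:4]1c1ccc(F)cc1`, forms C8-C2 and breaks the same C8-C5 bond. That second drawing starts from the mirror form of the same compound, but the hand drawn is arbitrary, and either enantiomer can take either path. On both paths C3-C4 rises to a double bond, C1-C3 drops to a single bond and C2-C4 drops to a single bond. C5-C2 rises to a double bond on the remote path, and C5-C1 rises to a double bond on the path towards the group.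

From these structures one would expect the place of the fluorophenyl group to tell the two paths apart. The forecaster pictured C8 bridging two ring carbons at the transition state. The other three ring carbons would then form an allyl-like stretch. The forecaster reasoned that this stretch would be C1, C3 and C4 for the shift towards the group, with the fluorophenyl group on its end carbon. That end position should let the aryl ring conjugate with the stretch and bring the barrier down. For the remote shift the stretch would be C2, C4 and C3, and the aryl ring on its middle carbon should help less. The forecaster expected some penalty for the shift towards the group, since the ester group would come to stand next to C4 and its aryl ring. The forecaster judged that the aryl effect would outweigh this penalty. The forecaster judged that the shift towards the group would have the lower barrier. It guessed the size of the gap as well.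

Barriers are counted from the reactant at its lowest located minimum; unless something else is named they are given in electronic energy, in the gas phase, at ωB97M-V/def2-TZVP//B3LYP-D3(BJ)/def2-SVP. On the order of the two barriers, the blind forecast that the shift towards the group path would have the lower barrier holds: the barrier in electronic energy above the reactant at its lowest located minimum at ωB97M-V/def2-TZVP//B3LYP-D3(BJ)/def2-SVP in the gas phase on the shift towards the group path, 29.8 kcal/mol, is lower than that on the shift to the remote carbon path, 30.9 kcal/mol. The blind forecast of 2.0 kcal/mol for the gap by which the shift towards the group path would lie below the other, both barriers taken in electronic energy above the reactant at its lowest located minimum at ωB97M-V/def2-TZVP//B3LYP-D3(BJ)/def2-SVP in the gas phase, came out 0.9 kcal/mol too large, which counts as a hit.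

Now to the saddle points themselves, where C8 stands between two ring carbons. Bond orders are Wiberg bond orders in the IAO basis, at B3LYP-D3(BJ)/def2-SVP. For the remote shift, the optimised structure has C8-C1 at 1.90 Å and C8-C5 at 1.91 Å at the transition state of the shift to the remote carbon path. For the shift beside the aryl-bearing carbon, the saddle point has C8-C2 at 1.86 Å and C8-C5 at 1.86 Å at the transition state of the shift towards the group path. C8-C5 and C8-C2 are about equally far along at the transition state of the shift towards the group path.

The shift towards the group path is favoured over the shift to the remote carbon path, of the paths computed: the barrier in electronic energy above the reactant at its lowest located minimum at ωB97M-V/def2-TZVP//B3LYP-D3(BJ)/def2-SVP in the gas phase of the shift towards the group path lies 1.1 kcal/mol below that of the shift to the remote carbon path.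

What sets the two saddle points apart? The transition state is central in both paths. For the bond that both paths break, C8-C5 at the transition state of the shift to the remote carbon path, 1.91 Å, is longer than that bond at the transition state of the shift towards the group path, 1.86 Å. The mean share of their change in bond order that the two forming and breaking bonds have made at the transition state of the shift to the remote carbon path, 50%, and that at the transition state of the shift towards the group path, 49%, are about the same. On the timing of the two bond changes, the synchronicity at the transition state of the shift towards the group path, 0.96, is larger than that at the transition state of the shift to the remote carbon path, 0.89.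

Next come the products at the far side of each path. The reaction energy in electronic energy between the separate, relaxed molecules of the two sides at ωB97M-V/def2-TZVP//B3LYP-D3(BJ)/def2-SVP in the gas phase on the shift to the remote carbon path, -3.3 kcal/mol, and that on the shift towards the group path, -4.3 kcal/mol, are about the same. There is one more pair of barriers to set beside the earlier ones: the barrier in electronic energy above the reactant at its lowest located minimum at B3LYP-D3(BJ)/def2-SVP in the gas phase on the shift to the remote carbon path, 28.4 kcal/mol, is higher than that on the shift towards the group path, 26.9 kcal/mol.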